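`COC(=O)c1ccc(/[CH:8]=[CH:3]/[CH2:4][S:6][C:5]#[N:9])cc1>>COC(=O)c1ccc([C@H:8]([CH:3]=[CH2:4])[N:9]=[C:5]=[S:6])cc1`

`C/[CH:8]=[CH:3]/[CH2:4][S:6][C:5]#[N:9]>>C[C@@H:8]([CH:3]=[CH2:4])[N:9]=[C:5]=[S:6]`

Read from left to right, both reactions drawn here are of one class: each is a [3,3]-sigmatropic rearrangement of an allylic cyanate or thiocyanate to an isocyanate or isothiocyanate.

The two structures differ in one group, the one on C8: a para-substituted benzene ring in the 4-(methoxycarbonyl)phenyl member and a methyl group in the methyl member. Each reactant is an allylic thiocyanate. Its chain runs from C8 through the alkene carbon C3 to the methylene carbon C4, then to sulfur S6, and on to the cyano carbon C5, which ends in nitrogen N9. In the 4-(methoxycarbonyl)phenyl member, the ring also carries a methyl ester group at the position opposite its bond to C8.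

The bond changes are the same in both reactions. The new bond N9-C8 forms, and S6-C4 breaks. C3-C8 drops to a single bond, while C4-C3 and C5-S6 each rise to a double bond, and N9-C5 is a triple bond in the reactant and a double bond in the product. At the transition state, C8, C3, C4, S6, C5 and N9 form a ring of six atoms.

The changed group is bonded directly to C8, a reacting atom that gains a bond to nitrogen. The ester group of the 4-(methoxycarbonyl)phenyl member lies further off, across the ring. Each product is an isothiocyanate: C8 bears a hydrogen, the varied group, N9 and a vinyl group made of C3 and C4, and sulfur stands at the end of the nitrogen-carbon-sulfur unit.

One set of geometries, from B3LYP-D3(BJ)/def2-SVP, serves both kinds of energy, and the harmonic frequencies come from there too; for either member a barrier is the height above the reactant at its lowest located minimum; a gap is called only where it is larger than 1.0 kcal/mol; every barrier below is computed at B3LYP-D3(BJ)/def2-SVP in the gas phase; 298.15 K and 1 atm, ideal gas, are the conditions of the free energies.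

For the 4-(methoxycarbonyl)phenyl member the barrier in electronic energy is 18.3 kcal/mol, for the methyl member it is 16.9 kcal/mol; the gap is 1.4 kcal/mol, and the lower barrier is the methyl member's.

The barriers in free energy are 18.9 kcal/mol for the 4-(methoxycarbonyl)phenyl member and 17.7 kcal/mol for the methyl member: the two lie 1.2 kcal/mol apart, and the methyl member has the lower barrier.

Between electronic energy and free energy the two barriers move by +0.6 kcal/mol (the 4-(methoxycarbonyl)phenyl member) and +0.8 kcal/mol (the methyl member); the gap between the two, counted as the methyl member's barrier less the 4-(methoxycarbonyl)phenyl member's, changes from -1.4 kcal/mol to -1.2 kcal/mol, by 0.2 kcal/mol.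

Over 209 counted pairs, made of 152 reactions of this class, the sizes of the moves have these medians: 0.6 kcal/mol for a barrier, 0.4 kcal/mol for a gap; for eight of ten gaps the move is 1.1 kcal/mol or less; 143 of the pairs have a gap that is called in electronic energy: in free energy the order is kept in 127 of these, turned round in none and too close to call in 16; this pair is among those counted.

Should a further pair of this class come up, the gap in free energy is usually found within 1.1 kcal/mol of the gap in electronic energy; a single barrier moves further, though by less than twice as much: 0.6 kcal/mol in the median against 0.4 kcal/mol; what is counted is what the change of the kind of energy does to a pair's gap, not the error of the harmonic treatment.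

For this pair the gap's move is 0.2 kcal/mol: within the 1.1 kcal/mol that covers eight cases of ten; the pair's order holds: the methyl member has the lower barrier in electronic energy and in free energy.

How often such an estimate holds was counted on some computed cases of the class; for further cases it may hold less often.

Outside that comparison, on the same geometries, the more reliable ωB97M-V/def2-TZVP gives electronic barriers of 26.8 kcal/mol for the 4-(methoxycarbonyl)phenyl member and 25.2 kcal/mol for the methyl member.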